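How high is the barrier of this step, and which of the numbers I see quoted for it should I call the barrier?

Start with what sits on the reacting atoms in the drawing: `C[Si](C)(C)O[C@@H:9]([CH:3]=[CH2:1])[O:2][C:6](C(F)(F)F)=[NH:5]>>C[Si](C)(C)O/[CH:9]=[CH:3]/[CH2:1][NH:5][C:6](C(F)(F)F)=[O:2]`. C9 carries the silyloxy group and O2, and it is joined to C3, which is double-bonded to the methylene end C1. C6 carries the trifluoromethyl group and O2, and it is double-bonded to N5. Across the arrow N5-C1 forms and O2-C9 breaks. C6-O2 rises to a double bond, C9-C3 rises to a double bond, N5-C6 drops to a single bond and C3-C1 drops to a single bond. At the transition state the reacting atoms form a ring of six atoms in a chair.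

As drawn, from left to right, this step is a [3,3]-sigmatropic rearrangement of an allylic imidate to an amide (the Overman type).

The forecaster reasoned that the silyloxy group would stabilise partial positive charge at C9. That should loosen O2-C9 and lower the barrier relative to a plain allylic imidate. The forecaster thought the trifluoromethyl group would make N5 a somewhat weaker nucleophile. For the overall energy, the forecaster reasoned that trading a carbon-nitrogen double bond for a stronger carbon-oxygen double bond would release energy. The conjugated silyl enol ether of the product should add further stabilisation.

Now the height itself. Energies are given in electronic energy at ωB97M-V/def2-TZVP//B3LYP-D3(BJ)/def2-SVP in the gas phase and a barrier is counted from the reactant at its lowest located minimum, unless something else is named. The calculation arrives at a barrier that comes to 26.5 kcal/mol in electronic energy above the reactant at its lowest located minimum at ωB97M-V/def2-TZVP//B3LYP-D3(BJ)/def2-SVP in the gas phase. The blind forecast of 24.0 kcal/mol for the barrier in electronic energy above the reactant at its lowest located minimum at ωB97M-V/def2-TZVP//B3LYP-D3(BJ)/def2-SVP in the gas phase turned out 2.5 kcal/mol too low.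

Each kind of energy then gets its own figure. With zero-point energy included, the step shows a barrier that comes to 25.2 kcal/mol in electronic energy with zero-point energy above the reactant at its lowest located minimum at ωB97M-V/def2-TZVP//B3LYP-D3(BJ)/def2-SVP in the gas phase. Enthalpy comes next, with a barrier that comes to 25.0 kcal/mol in enthalpy above the reactant at its lowest located minimum at ωB97M-V/def2-TZVP//B3LYP-D3(BJ)/def2-SVP in the gas phase. The free energy of activation is the difference in free energy between the saddle point and the reactant, the quantity that sets how fast a step runs. The harmonic treatment yields a barrier that comes to 26.0 kcal/mol in free energy (harmonic, 1 atm) above the reactant at its lowest located minimum at ωB97M-V/def2-TZVP//B3LYP-D3(BJ)/def2-SVP in the gas phase. Changing the standard state yields a barrier that comes to 26.0 kcal/mol in free energy (harmonic, 1 M) above the reactant at its lowest located minimum at ωB97M-V/def2-TZVP//B3LYP-D3(BJ)/def2-SVP in the gas phase. The low modes handled after Grimme give a barrier that comes to 25.7 kcal/mol in free energy (low modes after Grimme, 1 atm) above the reactant at its lowest located minimum at ωB97M-V/def2-TZVP//B3LYP-D3(BJ)/def2-SVP in the gas phase. With the other standard state, that treatment gives a barrier that comes to 25.7 kcal/mol in free energy (low modes after Grimme, 1 M) above the reactant at its lowest located minimum at ωB97M-V/def2-TZVP//B3LYP-D3(BJ)/def2-SVP in the gas phase.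

The zero can move as well. Counted from the end of the path itself, the step shows a barrier that comes to 19.2 kcal/mol in electronic energy above the minimum at the reactant end of the path at ωB97M-V/def2-TZVP//B3LYP-D3(BJ)/def2-SVP in the gas phase.

Now look at where the step leads. The step has a reaction energy of -20.8 kcal/mol in electronic energy between the minima at the two ends of the path at ωB97M-V/def2-TZVP//B3LYP-D3(BJ)/def2-SVP in the gas phase. The same pair of minima has a reaction energy of -23.4 kcal/mol in electronic energy between the minima at the two ends of the path at B3LYP-D3(BJ)/def2-SVP in the gas phase. The step also carries a reaction energy of -14.8 kcal/mol in electronic energy between the reactant and the product, each at its lowest located minimum at ωB97M-V/def2-TZVP//B3LYP-D3(BJ)/def2-SVP in the gas phase. The blind forecast of -18.0 kcal/mol for the reaction energy in electronic energy between the reactant and the product, each at its lowest located minimum at ωB97M-V/def2-TZVP//B3LYP-D3(BJ)/def2-SVP in the gas phase turned out 3.2 kcal/mol too low.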